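We put the drawing on the board, `Br[C:6]([CH:3]=[CH2:1])=[CH2:9].C/[N:8]=[CH:2]/C1CCC1>>C[N:8]1[CH2:9][C:6](Br)=[CH:3][CH2:1][C@@H:2]1C1CCC1`, and we start from the first thought it prompted. The forecaster thought that the two ends of the carbon-nitrogen double bond were quite different.

Before we follow that thought, let us name what we are looking at. The step drawn here, read from left to right, is a hetero-Diels-Alder reaction of a diene with a heterodienophile. Partner A is `[CH2:1]=[CH:3][C:6](=[CH2:9])Br`, which bears C1, C3, C6 and C9, and partner B is `C/[N:8]=[CH:2]/C1CCC1`, which bears C2 and N8. Reading the drawing slowly, C1 and C9 are the two methylene ends of partner A, and the bromine stands on C6. Partner B has a methyl group on N8 and a cyclobutyl group on C2. Two bonds form, C1-C2 and C9-N8. The product is a six-membered ring with one nitrogen in it. In that product C3-C6 rises to a double bond, while C1-C3 and C6-C9 each drop to a single bond, and C2-N8 drops to a single bond as well. The path we are discussing is the endo one, and the reacting atoms form a ring of six.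

Now back to the forecaster's line of thought. The forecaster reasoned that C2 was the electrophilic end and that N8 was the less willing end. It expected the pairing with C2 to run ahead of the pairing with N8. The forecaster judged that the bromine on C6 pulled density from the C6-C9 end, and that C9 would be a slightly poorer partner. The forecaster pictured a saddle point with C1-C2 as the shorter forming bond and C9-N8 as the longer one. The forecaster thought that neither partner carried a strong activating group. It reasoned that the carbon-nitrogen double bond would be a sluggish partner. The forecaster expected that sluggishness to show in the barrier. The bonds of the diene should be only partly shifted at the saddle point, and the transition state should be central rather than early or late.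

Let us leave the forecast there and take the calculation one item at a time. Is there a real saddle point to talk about? The optimised structure has a single imaginary frequency of 513i cm-1, and along the path the bonds change in one stage. Which motion does that mode carry? Of the stretching of the two forming bonds in the imaginary mode, C1-C2 makes up 36%, and of the stretching of the two forming bonds in the imaginary mode, C9-N8 makes up 64%.

How far apart do the reacting atoms stand? At the carbon end the saddle point has a C1-C2 distance of 2.31 Å at the transition state, and the forecast of 2.15 Å for C1-C2 came out 0.16 Å too short. On the nitrogen side stands a C9-N8 distance of 1.96 Å. The forecast of 2.40 Å for C9-N8 came out 0.44 Å too long. For scale, the ring closes with a C1-C2 distance of 1.54 Å at the product end of the path and a C9-N8 distance of 1.45 Å.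

Distances alone leave us short of a description, so we bring in a second measure, and the bond orders are of Wiberg's kind, in the IAO basis and the charges are IAO charges, at B3LYP-D3(BJ)/def2-SVP. The two new links carry a bond order of 0.32 for C1-C2 at the transition state and a bond order of 0.49 for C9-N8. Along the chain of partner A we read a bond order of 1.38 for C3-C6, a bond order of 1.50 for C1-C3 and a bond order of 1.39 for C6-C9. Partner B has a bond order of 1.52 for C2-N8. Counting progress from one end of the path to the other, C1-C2 has made 32% of its change in bond order, and C9-N8 has made 48% of its change in bond order. On average the two forming bonds stand at 40% of their change in bond order, and beside that we write a synchronicity of 0.80 at the transition state. As for the look of the saddle point, the blind forecast that the transition state would be central holds: the saddle point is central.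

What about the orbitals of the two partners on their own? Partner A has the HOMO of partner A at -6.8 eV at B3LYP-D3(BJ)/def2-SVP and the LUMO of partner A at -1.3 eV at B3LYP-D3(BJ)/def2-SVP. Partner B has the HOMO of partner B at -6.7 eV at B3LYP-D3(BJ)/def2-SVP and the LUMO of partner B at -0.1 eV at B3LYP-D3(BJ)/def2-SVP. Pairing them across the board, the gap from the HOMO of partner A to the LUMO of partner B at B3LYP-D3(BJ)/def2-SVP, 6.7 eV, is larger than the gap from the HOMO of partner B to the LUMO of partner A at B3LYP-D3(BJ)/def2-SVP, 5.4 eV. Which way has charge moved by the saddle point? Partner B has given up 0.07 e of charge at the transition state, and partner A has taken up 0.07 e of charge at the transition state.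

That leaves the energies, and we fix our terms before we write any down: the level is ωB97M-V/def2-TZVP//B3LYP-D3(BJ)/def2-SVP in the gas phase, the energies are given in electronic energy and a barrier is counted from the separated molecules, unless something else is named. For the step as a whole the calculation has a reaction energy that comes to -35.1 kcal/mol between the separate, relaxed molecules of the two sides, in electronic energy at ωB97M-V/def2-TZVP//B3LYP-D3(BJ)/def2-SVP in the gas phase.

What does it cost to bring the two partners into shape? Partner A asks for 25.0 kcal/mol of electronic energy to distort partner A into its transition-state shape at B3LYP-D3(BJ)/def2-SVP in the gas phase. Partner B asks for 9.1 kcal/mol of electronic energy to distort partner B into its transition-state shape at B3LYP-D3(BJ)/def2-SVP in the gas phase. Between the two bent molecules acts an electronic interaction energy of -15.4 kcal/mol between the two distorted partners at the transition state at B3LYP-D3(BJ)/def2-SVP in the gas phase. The 25.0 kcal/mol of electronic energy to distort partner A, the 9.1 kcal/mol of electronic energy to distort partner B and the electronic interaction energy of -15.4 kcal/mol between them add up to the barrier of 18.7 kcal/mol in electronic energy above the separated molecules at B3LYP-D3(BJ)/def2-SVP in the gas phase.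

Last on the board goes the height of the step in our reference energies, a barrier that comes to 24.5 kcal/mol above the separated molecules, in electronic energy at ωB97M-V/def2-TZVP//B3LYP-D3(BJ)/def2-SVP in the gas phase. The blind forecast of 26.0 kcal/mol for the barrier in electronic energy above the separated molecules at ωB97M-V/def2-TZVP//B3LYP-D3(BJ)/def2-SVP in the gas phase came out 1.5 kcal/mol too high, which counts as a hit.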